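`C[N+:1](=[CH2:7])[N-:9]C(=O)C(F)(F)F.C/[CH:8]=[CH:2]\CC#N>>C[N:1]1[CH2:7][C@@H:8](C)[C@@H:2](CC#N)[N:9]1C(=O)C(F)(F)F`

`C[N+:1](=[CH2:7])[N-:9]C(=O)C(F)(F)F.C/[CH:8]=[CH:2]\OC(F)(F)F>>C[N:1]1[CH2:7][C@@H:8](C)[C@@H:2](OC(F)(F)F)[N:9]1C(=O)C(F)(F)F`

The two reactions drawn here belong to one class: read from left to right, each is a 1,3-dipolar cycloaddition of an azomethine imine to an alkene.

The two structures differ at one place: the group on C2 of the alkene is cyanomethyl in the cyanomethyl member and trifluoromethoxy in the trifluoromethoxy member. The azomethine imine is the same molecule in both reactions. Its three-atom unit runs from the methylene carbon C7 through N1, which carries a methyl group and the formal positive charge, to N9, which carries the formal negative charge and a trifluoroacetyl group. The alkene has two substituted carbons, each with one hydrogen: C8 bears a methyl group and C2 bears the varied group. Two bonds form in each reaction, C7-C8 and N9-C2. C7-N1 drops to a single bond, and C8-C2 drops to a single bond. The varied group stands directly on C2, an atom that receives one of the new bonds. In the cyanomethyl member, C2 is attached to a methylene carbon that carries the cyano group; in the trifluoromethoxy member, C2 is attached to an oxygen atom that carries the trifluoromethyl group. Each product is a neutral, saturated five-membered ring made up of N1, C7, C8, C2 and N9, in which the two nitrogen atoms remain bonded to each other. The methyl group on N1, the trifluoroacetyl group on N9 and the methyl group on C8 appear in both products, and C8 and C2 are drawn as stereocentres.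

Both members' barriers are counted from the separated molecules; both kinds of energy rest on the geometries computed at B3LYP-D3(BJ)/def2-SVP, and the harmonic frequencies are computed there too; the level and the medium stay the same throughout: B3LYP-D3(BJ)/def2-SVP, in the gas phase; at 1.0 kcal/mol or less a gap counts as too close to call; a free energy here means 298.15 K and an ideal gas at 1 atm for every molecule; from two separated molecules a barrier in free energy also counts the free motion that is lost when the two move as one at the saddle point, which the electronic energy leaves out. The members are compared by their endo transition states, and the exo ones are left out.

The cyanomethyl member's barrier stands at 4.3 kcal/mol and the trifluoromethoxy member's at 8.3 kcal/mol in electronic energy; between the two lies a gap of 4.0 kcal/mol, the cyanomethyl member being the lower.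

In free energy, the cyanomethyl member has a barrier of 21.2 kcal/mol and the trifluoromethoxy member one of 23.9 kcal/mol; the cyanomethyl member's is the lower by 2.7 kcal/mol.

The cyanomethyl member's barrier moves by +16.9 kcal/mol from electronic energy to free energy, the trifluoromethoxy member's by +15.6 kcal/mol; the trifluoromethoxy member's barrier less the cyanomethyl member's makes a gap of +4.0 kcal/mol before the change and of +2.7 kcal/mol after, a move of 1.3 kcal/mol.

Among 66 counted pairs that 96 reactions of the class form, a gap moves by 0.5 kcal/mol in the median where a barrier moves by 15.1 kcal/mol (sizes alone), and by 1.0 kcal/mol or less in eight pairs of ten; of the 42 pairs whose gap is called in electronic energy, the order in free energy is the same in 38, the reverse in none and too close to call in 4; the count takes in this pair too.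

For a further pair of this class, the gap in free energy is estimated as the gap in electronic energy, plus or minus 1.0 kcal/mol in eight cases of ten; a barrier by itself moves by 15.1 kcal/mol in the median, at least twice as far as a gap (0.5 kcal/mol); what is counted is what the change of the kind of energy does to a pair's gap, not the error of the harmonic treatment.

With 1.3 kcal/mol, the move of this pair's gap lies beyond the allowance of 1.0 kcal/mol; the cyanomethyl member has the lower barrier in electronic energy and in free energy alike: the order holds.

How often such an estimate holds was counted on some computed cases of the class; for further cases it may hold less often.

Outside that comparison, on the same geometries, the more reliable ωB97M-V/def2-TZVP gives electronic barriers of 12.7 kcal/mol for the cyanomethyl member and 15.6 kcal/mol for the trifluoromethoxy member.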